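`O=C1CC[N+:3](=[CH2:1])[N-:2]1.CO[C:6](C)=[CH2:8]`

What does exchanging the methoxy group on C6 for a hydroxymethyl group do to the barrier of the cycloaddition `O=C1CC[N+:3](=[CH2:1])[N-:2]1.CO[C:6](C)=[CH2:8]>>CO[C@:6]1(C)[CH2:1][N:3]2CCC(=O)[N:2]2[CH2:8]1`?

The dipole `[CH2:1]=[N+:3]1CCC(=O)[N-:2]1` is the same in both members: C1 is the methylene on N3, and N2 is the ring nitrogen beside the carbonyl. In the methoxy alkene `[CH2:8]=[C:6](C)OC` an oxygen stands directly on C6, beside a methyl group. In the hydroxymethyl alkene `[CH2:8]=[C:6](C)CO` a methylene stands between C6 and the oxygen, again beside a methyl group. C8 is the bare methylene end of both alkenes. C1-C6 and N2-C8 form, so the changed group sits on an atom that gains a bond.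

The forecaster reasoned that the methoxy group would act as a strong pi donor and would raise the filled orbital of the alkene toward the empty orbital of the dipole. The forecaster thought the donor would give less than its full benefit because C6 would bond to the electrophilic C1. The hydroxymethyl group was expected to act much like an alkyl group, though its hydroxyl hydrogen might reach the dipole and recover part of the difference. The forecaster concluded that the methoxy member would have the lower barrier by a moderate margin.

Unless something else is named, barriers are counted from the separated molecules and given in electronic energy, in the gas phase, at ωB97M-V/def2-TZVP//B3LYP-D3(BJ)/def2-SVP. The blind forecast that the methoxy member would have the lower barrier does not hold: the barrier in electronic energy above the separated molecules at ωB97M-V/def2-TZVP//B3LYP-D3(BJ)/def2-SVP in the gas phase for the hydroxymethyl member, 13.3 kcal/mol, is lower than that for the methoxy member, 19.2 kcal/mol. On the size of the gap, the blind forecast of 1.5 kcal/mol for the gap by which the methoxy member would lie below the other, both barriers taken in electronic energy above the separated molecules at ωB97M-V/def2-TZVP//B3LYP-D3(BJ)/def2-SVP in the gas phase, came out 7.4 kcal/mol too large. Going from the methoxy member to the hydroxymethyl member, the barrier in electronic energy above the separated molecules at ωB97M-V/def2-TZVP//B3LYP-D3(BJ)/def2-SVP in the gas phase of the hydroxymethyl member lies 5.9 kcal/mol below that of the methoxy member.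

The transition state of each member has the endo shape. Endo and exo go by the alkene's methyl group here, and not by the group that is varied. The charges are IAO charges and the bond orders are of Wiberg's kind, in the IAO basis, at B3LYP-D3(BJ)/def2-SVP. The group was changed on C6, and the bond to ask about next is the one that C6 forms, C1-C6, then N2-C8 at the other end of the alkene. The two members are about the same in the share of its change in bond order that C1-C6 has made, the share of its change in bond order that N2-C8 has made, the charge on C1 and the charge on N2, all at the transition state. On the atom that carries the changed group, the charge on C6 at the transition state of the methoxy member, 0.18 e, is more positive than that at the transition state of the hydroxymethyl member, -0.04 e. At the methylene end of the alkene, the charge on C8 at the transition state of the methoxy member, -0.29 e, is more negative than that at the transition state of the hydroxymethyl member, -0.25 e.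

Where the step ends, the reaction energy in electronic energy between the separate, relaxed molecules of the two sides at ωB97M-V/def2-TZVP//B3LYP-D3(BJ)/def2-SVP in the gas phase for the hydroxymethyl member, -48.5 kcal/mol, is lower than that for the methoxy member, -39.8 kcal/mol. For the barrier once more, the barrier in electronic energy above the separated molecules at B3LYP-D3(BJ)/def2-SVP in the gas phase for the hydroxymethyl member, 7.9 kcal/mol, is lower than that for the methoxy member, 14.5 kcal/mol.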